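`C[C:6](C#N)=[N+:1]=[N-:5].C[C:8](C1CC1)=[S:9]`

What does the barrier of this step come to when the level of theory changes and the geometries stay as they are?

The bonds to be made are C6-S9 and N5-C8, in this reaction: `C[C:6](C#N)=[N+:1]=[N-:5].C[C:8](C1CC1)=[S:9]>>C[C@:6]1(C#N)[N:1]=[N:5][C@@:8](C)(C2CC2)[S:9]1`. No bond is drawn as lost outright, but C6-N1 drops to a single bond, and S9-C8 drops to a single bond. As drawn, from left to right, this step is a 1,3-dipolar cycloaddition of a diazo compound to a thiocarbonyl group.

Look at the two partners. In `C[C:6](C#N)=[N+:1]=[N-:5]`, C6 carries a methyl group and a cyano group, and the chain of nitrogen atoms ends in N5. In `C[C:8](=[S:9])C1CC1`, C8 carries a methyl group and a cyclopropyl ring, and S9 is the sulfur on that carbon. The product `C[C@:6]1(C#N)[N:1]=[N:5][C@@:8](C)(C2CC2)[S:9]1` has a ring of five atoms, C6, N1, N5, C8 and S9, with a double bond between N1 and N5.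

At the saddle point between these two sides, the reacting atoms form a ring of five atoms. That saddle point and the minima on both sides were optimised at B3LYP-D3(BJ)/def2-SVP. Every other level here is a single point on those geometries.

So two questions are open. How high is the barrier at the geometry's own level? And what does each of the other levels give for the barrier and the reaction energy?

The setting, unless another is named: electronic energy, B3LYP-D3(BJ)/def2-SVP, the gas phase, with a barrier measured from the separated molecules. The step faces a barrier of 5.1 kcal/mol at B3LYP-D3(BJ)/def2-SVP in the gas phase, in electronic energy, above the separated molecules. Beside it stands a -23.0 kcal/mol reaction energy at B3LYP-D3(BJ)/def2-SVP in the gas phase, in electronic energy, between the separate, relaxed molecules of the two sides.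

The next two levels share a basis set, so let us take them as a pair. What does B3LYP/6-31G(d) say? The calculation arrives at a barrier of 14.5 kcal/mol at B3LYP/6-31G(d)//B3LYP-D3(BJ)/def2-SVP in the gas phase, in electronic energy, above the separated molecules. For the whole step it has a -15.0 kcal/mol reaction energy at B3LYP/6-31G(d)//B3LYP-D3(BJ)/def2-SVP in the gas phase, in electronic energy, between the separate, relaxed molecules of the two sides. Set against B3LYP-D3(BJ)/def2-SVP, B3LYP/6-31G(d)//B3LYP-D3(BJ)/def2-SVP raises the barrier, counted from the separated molecules, by 9.4 kcal/mol; both barriers are in electronic energy in the gas phase.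

And M06-2X/6-31G(d)? Here the step faces a barrier of 7.7 kcal/mol at M06-2X/6-31G(d)//B3LYP-D3(BJ)/def2-SVP in the gas phase, in electronic energy, above the separated molecules. Across the step there is a -30.2 kcal/mol reaction energy at M06-2X/6-31G(d)//B3LYP-D3(BJ)/def2-SVP in the gas phase, in electronic energy, between the separate, relaxed molecules of the two sides. Set against B3LYP-D3(BJ)/def2-SVP, M06-2X/6-31G(d)//B3LYP-D3(BJ)/def2-SVP raises the barrier, counted from the separated molecules, by 2.6 kcal/mol; both barriers are in electronic energy in the gas phase.

And PBE0-D3(BJ)/def2-SVP, with the basis set of the geometry's own level? The saddle point now stands at a barrier of 4.3 kcal/mol at PBE0-D3(BJ)/def2-SVP//B3LYP-D3(BJ)/def2-SVP in the gas phase, in electronic energy, above the separated molecules. The two sides are separated by a -29.9 kcal/mol reaction energy at PBE0-D3(BJ)/def2-SVP//B3LYP-D3(BJ)/def2-SVP in the gas phase, in electronic energy, between the separate, relaxed molecules of the two sides. Set against B3LYP-D3(BJ)/def2-SVP, PBE0-D3(BJ)/def2-SVP//B3LYP-D3(BJ)/def2-SVP moves the barrier, counted from the separated molecules, by 0.8 kcal/mol: the two values count as about the same; both barriers are in electronic energy in the gas phase.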